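`[H]/[C-:9]=[N+:1]1/NC[CH2:7]1`

What sits at the reacting atoms of this molecule? On N1 stands a one-carbon group, C9, joined to it by a double bond, and next to N1 in the ring stands the methylene carbon C7: `[H]/[C-:9]=[N+:1]1/NC[CH2:7]1>>C1N[N:1]=[CH:9][CH2:7]1`.

In this step, as in every member of its class, a carbon-carbon bond forms and a carbon-nitrogen bond breaks; the members are steps that start from one molecule, all from a public data set and recomputed here. The class takes in which changing bonds share an atom and leaves out all else in a structure; in size the members go up to 10 non-hydrogen atoms.

What does the reactant hold at each of these atoms? Its ring has four members: N1, a second nitrogen that bears a hydrogen, an unlabelled methylene carbon, and C7. N1 bears a formal positive charge and binds the second ring nitrogen, C7 and, through the double bond, C9. C9 bears a formal negative charge and a single hydrogen. C7 bears two hydrogens and has the unlabelled methylene carbon as its other ring neighbour.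

Which bonds change? C7-C9 forms and C7-N1 breaks. The two changing bonds share C7.

What is new in the product? In `[CH:9]1=[N:1]NC[CH2:7]1` the ring has five members, and C9 is a new ring member standing between C7 and N1. C9 now bears C7, its hydrogen and the double bond to N1, and the formal charges on N1 and C9 are gone.

The geometries come from B3LYP-D3(BJ)/def2-SVP; the barriers, electronic energies in the gas phase, count from the minimum at the reactant end of the path. -1.0 kcal/mol: by so much this step's barrier moves from M06-2X/def2-TZVP, 45.3 kcal/mol, to ωB97M-V/def2-TZVP, 44.3 kcal/mol. For that change the class's median is -0.4 kcal/mol over 155 steps computed alike; eight of ten lie between -1.3 kcal/mol and +1.2 kcal/mol; this step lies inside that span. In the median the class hardly moves, by -0.4 kcal/mol: what matters is the allowance; take the barrier at M06-2X/def2-TZVP of a next step computed alike and add the median of its class; the barrier at ωB97M-V/def2-TZVP should lie within 1.6 kcal/mol of that: in the class itself that held for eight of ten or more of the steps. If nothing is added, this step's barrier at M06-2X/def2-TZVP is 1.0 kcal/mol off the one at ωB97M-V/def2-TZVP; the sum with the median, 44.9 kcal/mol, is 0.6 kcal/mol off, within the allowance. This step is one of the 155 steps counted.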